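The forecaster had the two drawn structures, the list of bonds that change, and the method to be used; it had no energy, no length and no geometry of the saddle point. The reactant is `[H]/[N:8]=[CH:7]/C(N)[C:6](N)([OH:1])[CH:4](C)O` and the product is `C[CH:4](O)[CH:7](C(N)[C:6](N)=[O:1])[NH2:8]`. Read side by side, the drawings show four bonds to deal with. C4-C6 breaks and C7-C4 forms, which moves the carbon bearing the methyl and hydroxyl groups to the imine carbon. O1-H1 breaks and N8-H1 forms, which puts the hydroxyl hydrogen on the imine nitrogen. In the product C6 carries a carbonyl oxygen next to its amino group, and N8 is an amine nitrogen.

The forecaster reasoned that the oxygen on C6 would push electrons into the developing carbonyl as C4 departs, and that the amino group on C6 would steady that carbonyl. It thought that putting the hydrogen on N8 should make C7 readier to accept the incoming carbon. The forecaster argued that these effects should bring the barrier down compared with a bare carbon shift. It also expected a carbon shift through a cyclic arrangement to cost a good deal of bond reorganisation, and its barrier guess was set with both points in mind. For the geometry, the forecaster pictured C4-C6 as stretched and the hydrogen as shared between O1 and N8. The forecaster concluded that bond making and bond breaking would be about equally advanced, so the transition state should be central.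

Now the calculation, geometry to begin with. The reacting atoms form a ring of six at the saddle point, and the calculation gives C7-C4 at 2.65 Å and N8-H1 at 1.09 Å and C4-C6 at 2.20 Å and O1-H1 at 1.52 Å at the transition state. To put shares on these bonds a definition is needed: by bond order is meant the Wiberg bond order in the IAO basis, by charge the IAO charge, at B3LYP-D3(BJ)/def2-SVP on the data set's geometries. For the hydrogen shift, O1-H1 has made 77% of its change in bond order at the transition state, and N8-H1 has made 74% of its change in bond order. For the carbon shift, C4-C6 has made 57% of its change in bond order, and C7-C4 has made 16% of its change in bond order. Over the set, on average the four forming and breaking bonds stand at 56% of their change in bond order. The two bonds whose order changes within the drawing show a C6-O1 bond order of 1.38 and a C7-N8 bond order of 1.62.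

For the energies a convention comes in: what follows is electronic energy at B3LYP-D3/TZVP in the gas phase wherever nothing else is named, with each barrier counted from the reactant as the data set optimised it on its own. The saddle point and the energies, at B3LYP-D3/TZVP, come from the RGD1 data set, which assigned the saddle point to this reaction with a trained classifier and reports no path followed from it at a DFT level; ours, on the data set's geometries, are the bond orders and charges, at B3LYP-D3(BJ)/def2-SVP. For the forward step the calculation gives a 61.4 kcal/mol barrier in electronic energy at B3LYP-D3/TZVP in the gas phase (above the reactant as the data set optimised it on its own). Between the two sides it gives a -27.9 kcal/mol reaction energy in electronic energy at B3LYP-D3/TZVP in the gas phase (between the molecules of the two sides, each as the data set optimised it on its own). For the way back it gives a reverse barrier in electronic energy at B3LYP-D3/TZVP in the gas phase (above the product as the data set optimised it on its own) that comes to 89.3 kcal/mol.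

The verdicts can now be taken item by item. On the height of the step: the blind forecast of 32.0 kcal/mol for the barrier in electronic energy at B3LYP-D3/TZVP in the gas phase (above the reactant as the data set optimised it on its own) came out 29.4 kcal/mol too low. On the hydrogen at N8: the blind forecast of 1.30 Å for N8-H1 at the transition state came out 0.21 Å too long. On the breaking carbon-carbon bond: the forecast of 2.10 Å for C4-C6 came out 0.10 Å too short, which counts as a hit. On the position of the saddle point: the blind forecast that the transition state would be central holds: the saddle point is central.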